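`C=[C:2](C)[N:5](C[CH:1]=[O:3])[NH2:8]`

Let us put the bonds on the board. C2-C1 forms and O3-H8 forms; N5-C2 breaks and N8-H8 breaks. That is the whole ledger of bonds made and bonds given up, and we can read it straight off `C=[C:2](C)[N:5](C[CH:1]=[O:3])[NH2:8]>>[H]/[N:8]=[N:5]/C[CH:1]([OH:3])[C:2](=C)C`.

In the reactant `C=[C:2](C)[N:5]([NH2:8])C[CH:1]=[O:3]` the isopropenyl carbon C2 hangs on N5, and N5 also carries the amino nitrogen N8 and the methylene arm that ends in the aldehyde carbon C1. In the product `[H]/[N:8]=[N:5]/C[CH:1]([OH:3])[C:2](=C)C` the carbon C2 has moved over to C1, and H8 has moved from N8 to O3. Alongside this, N5-N8 rises to a double bond and C1-O3 drops to a single bond. At the saddle point the reacting atoms form a ring of six atoms.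

Now we need a height for this pass, and a convention for it: energies are given in electronic energy at B3LYP-D3(BJ)/def2-SVP in the gas phase, unless something else is named, and a barrier is counted from the minimum at the reactant end of the path. The saddle point and the minima on both sides were optimised at B3LYP-D3(BJ)/def2-SVP; every other level is a single point on those structures.

What does the dispersion term do to the barrier? What does each of the other levels do to it, and how high does the barrier stand at each?

We take the dispersion term to begin with: at B3LYP-D3(BJ)/def2-SVP, in electronic energy, the D3(BJ) dispersion term lowers the barrier, counted from the minimum at the reactant end of the path, by 1.1 kcal/mol. Then we change level, and in electronic energy in the gas phase, the change from B3LYP-D3(BJ)/def2-SVP to M06-2X/def2-TZVP//B3LYP-D3(BJ)/def2-SVP raises the barrier, counted from the minimum at the reactant end of the path, by 6.4 kcal/mol. For the remaining level, in electronic energy in the gas phase, the change from B3LYP-D3(BJ)/def2-SVP to ωB97M-V/def2-TZVP//B3LYP-D3(BJ)/def2-SVP raises the barrier, counted from the minimum at the reactant end of the path, by 5.5 kcal/mol.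

With the shifts on the board we write the barriers themselves beside them, in the same order of levels. The calculation gives a barrier in electronic energy above the minimum at the reactant end of the path at B3LYP-D3(BJ)/def2-SVP in the gas phase that comes to 64.3 kcal/mol. With the dispersion term left out we have a barrier in electronic energy above the minimum at the reactant end of the path at B3LYP/def2-SVP//B3LYP-D3(BJ)/def2-SVP in the gas phase that comes to 65.4 kcal/mol. Next comes a barrier in electronic energy above the minimum at the reactant end of the path at M06-2X/def2-TZVP//B3LYP-D3(BJ)/def2-SVP in the gas phase that comes to 70.6 kcal/mol. The last entry in this column is a barrier in electronic energy above the minimum at the reactant end of the path at ωB97M-V/def2-TZVP//B3LYP-D3(BJ)/def2-SVP in the gas phase that comes to 69.8 kcal/mol.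

The reaction energies get a column of their own. How do the two end minima stand against each other? We start with an 8.4 kcal/mol reaction energy in electronic energy between the minima at the two ends of the path at B3LYP-D3(BJ)/def2-SVP in the gas phase. Beside it stands an 8.7 kcal/mol reaction energy in electronic energy between the minima at the two ends of the path at B3LYP/def2-SVP//B3LYP-D3(BJ)/def2-SVP in the gas phase. Then we write a 6.0 kcal/mol reaction energy in electronic energy between the minima at the two ends of the path at M06-2X/def2-TZVP//B3LYP-D3(BJ)/def2-SVP in the gas phase. The column closes with a 5.7 kcal/mol reaction energy in electronic energy between the minima at the two ends of the path at ωB97M-V/def2-TZVP//B3LYP-D3(BJ)/def2-SVP in the gas phase.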